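A: Both reactions start from one four-membered ring that carries a carbonyl group and an exocyclic double bond. With labels, the two read `O=[C:7]1[CH2:2]/[C:5](=C/OC(F)(F)F)[O:6]1>>O=[C:7]=[O:6].FC(F)(F)OC=[C:5]=[CH2:2]` and `N#CC/C=[C:5]1/[CH2:2][C:7](=O)[O:6]1>>N#CCC=[C:5]=[CH2:2].O=[C:7]=[O:6]`. In both, O6 links the carbonyl carbon C7 to C5, and C2 is the methylene between C7 and C5.

B: And what happens to that ring?

A: C2-C7 breaks and O6-C5 breaks in the same step. C2-C5 rises to a double bond, and so does C7-O6. Carbon dioxide takes C7 and O6 with it; the other product keeps C5 and C2.

B: What differs, then?

A: One group, on the outer carbon of the exocyclic double bond: trifluoromethoxy in one member, cyanomethyl in the other. That carbon is bonded to C5, a reacting atom, and the group stands next to it.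

B: So how high is each barrier? And which breaking bond, which charge, answers to the change?

A: Energies come first: what follows is electronic energy at ωB97M-V/def2-TZVP on geometries from B3LYP-D3(BJ)/def2-SVP in the gas phase wherever nothing else is named, with each barrier counted from the reactant at its lowest located minimum. In the calculation, going from the trifluoromethoxy member to the cyanomethyl member lowers the barrier in electronic energy above the reactant at its lowest located minimum at ωB97M-V/def2-TZVP//B3LYP-D3(BJ)/def2-SVP in the gas phase by 7.3 kcal/mol, from 58.8 kcal/mol to 51.5 kcal/mol.

B: Now the transition states. The group's carbon is bonded to C5. How long is O6-C5 in each member?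

A: In the optimised structures, O6-C5 at the transition state of the trifluoromethoxy member, 2.03 Å, is shorter than that bond at the transition state of the cyanomethyl member, 2.13 Å.

B: And the other breaking bond, C2-C7?

A: Here C2-C7 at the transition state of the cyanomethyl member, 1.80 Å, is shorter than that bond at the transition state of the trifluoromethoxy member, 1.89 Å.

B: Which of the two has come further within each member?

A: For this, the bond orders are of Wiberg's kind, in the IAO basis and the charges are IAO charges, at B3LYP-D3(BJ)/def2-SVP. O6-C5 is further along than C2-C7 at the transition state of the trifluoromethoxy member, and at the transition state of the cyanomethyl member, C2-C7 is less advanced than O6-C5. As for the position on the path, the transition state is late in both members.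

B: Where does the step end, once the two products are apart?

A: At the end of the step, the reaction energy in electronic energy between the separate, relaxed molecules of the two sides at ωB97M-V/def2-TZVP//B3LYP-D3(BJ)/def2-SVP in the gas phase for the trifluoromethoxy member, 0.4 kcal/mol, and that for the cyanomethyl member, 1.3 kcal/mol, are about the same.

B: What about charges on the ring atoms?

A: For the carbons of the broken carbon-carbon bond, the two members are about the same in the charge on C2 and the charge on C7, all at the transition state.

B: Then C5 and O6?

A: On the carbon, the charge on C5 at the transition state of the trifluoromethoxy member, 0.17 e, is more negative than that at the transition state of the cyanomethyl member, 0.23 e. On the oxygen, the charge on O6 at the transition state of the trifluoromethoxy member, -0.47 e, is more positive than that at the transition state of the cyanomethyl member, -0.52 e.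

B: Does the charge on O6 go along with the barrier in this pair?

A: In this pair the lower barrier in electronic energy above the reactant at its lowest located minimum at ωB97M-V/def2-TZVP//B3LYP-D3(BJ)/def2-SVP in the gas phase goes with the more negative charge on O6 at the transition state.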